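Seeing `[H]/N=[C:2](/[NH2:1])C/[CH:7]=[N:5]/O` drawn next to `[H]/N=[C:2]1\C[C@H:7]([NH2:1])[N:5]1O`, the forecaster thought of two carbon atoms trading nitrogen partners while a small ring closes. The drawn structures carry that much by themselves. In the reactant the amino nitrogen N1 is attached to C2, which also bears an imino group, and a methylene group links C2 to C7, the carbon of the oxime unit. N5 is the nitrogen of that unit and bears the hydroxyl group. In the product N1 is attached to C7, and N5 is attached to C2, so that C2, the methylene carbon, C7 and N5 make up a ring of four atoms. With its labels the step is `[H]/N=[C:2](\C/[CH:7]=[N:5]/O)[NH2:1]>>[H]/N=[C:2]1\C[C@H:7]([NH2:1])[N:5]1O`.

The forecaster reasoned that several features of the reactant should make the step costly. It argued that C2 would have to give up the conjugation that its imino group provides. It judged that the hydroxyl group should leave N5 a poor nucleophile. To the forecaster, N1 should also be a reluctant leaving group, because it was thought to be tied into a delocalised arrangement around C2. The forecaster assumed that all the bond changes would happen in a single event, and it reasoned from this toward its figure for the barrier. The forecaster concluded that the product would lie above the reactant in energy, and it inferred that the transition state should therefore be late. The forecaster pictured the C2-N1 distance as strongly stretched at that point, and it expected the C2-N5 contact to be close to its bonding distance.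

The calculation can now be followed item by item. On the conventions, the level is B3LYP-D3(BJ)/def2-SVP in the gas phase and the energies are given in electronic energy, unless something else is named; a barrier is counted from the minimum at the reactant end of the path. As regards the course of the reaction, the path has a single stage. The reacting atoms N1, C2, N5 and C7 form a ring of four atoms at the saddle point. The optimised saddle point has C2-N5 measuring 2.07 Å at the transition state, to be set beside C2-N5 measuring 1.40 Å at the product end of the path. The blind forecast of 1.85 Å for C2-N5 at the transition state was 0.22 Å too short. The bond from C2 to the amino nitrogen starts as C2-N1 measuring 1.38 Å at the reactant end of the path, and the saddle point shows C2-N1 measuring 1.80 Å at the transition state. For this distance, the forecast of 2.05 Å for C2-N1 was 0.25 Å too long. The remaining contact of the ring appears as N1-C7 measuring 1.51 Å.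

How far each bond has come is a matter of bond orders, for which the bond orders are of Wiberg's kind, in the IAO basis and the charges are IAO charges. By that count N1-C7 has covered 88% of the way to its product bond order at the transition state, whereas C2-N5 has covered 37% of the way to its product bond order. For the bond that is given up, C2-N1 has covered 54% of the way to its product bond order. The overall figure is that on average the three forming and breaking bonds stand at 60% of their change in bond order. On the placement of the saddle point along the path, the blind forecast that the transition state would be late does not hold: the transition state is central.

There remains the height of the climb. Single-point energies at two other functionals are available for the same geometries, and they yield a barrier in electronic energy above the minimum at the reactant end of the path at M06-2X/def2-TZVP//B3LYP-D3(BJ)/def2-SVP in the gas phase that comes to 86.0 kcal/mol and a barrier in electronic energy above the minimum at the reactant end of the path at ωB97M-V/def2-TZVP//B3LYP-D3(BJ)/def2-SVP in the gas phase that comes to 84.8 kcal/mol. At the level of the geometry optimisation the result is a barrier in electronic energy above the minimum at the reactant end of the path at B3LYP-D3(BJ)/def2-SVP in the gas phase that comes to 85.8 kcal/mol. The blind forecast of 46.0 kcal/mol for the barrier in electronic energy above the minimum at the reactant end of the path at B3LYP-D3(BJ)/def2-SVP in the gas phase was 39.8 kcal/mol too low.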